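Let us put the step on the board and read it slowly: `[CH2:2]=[NH+:3][CH2-:7].CC(C)/[CH:6]=[CH:9]/C>>CC(C)[C@H:6]1[CH2:7][NH:3][CH2:2][C@@H:9]1C`

We start with what sits on the reacting atoms. On the alkene, C6 carries the isopropyl group and C9 carries the methyl group, and each of the two keeps one hydrogen. On the other partner, C2 and C7 are both methylene ends, and N3 stands between them with one hydrogen of its own. The drawing puts the formal positive charge on N3 and the formal negative charge on C7.

The step drawn here, read from left to right, is a 1,3-dipolar cycloaddition of an azomethine ylide to an alkene.

Two bonds must form, C2-C9 and C7-C6. The drawing pairs the methylene end C2 with the carbon that bears the methyl group, and the methylene end C7 with the carbon that bears the isopropyl group. C2-N3 drops to a single bond, and C9-C6 drops to a single bond. Reading around the drawn product, we meet C2, N3, C7, C6 and C9, a ring of five atoms. N3 keeps both of its carbons and its hydrogen, and the drawn product has no formal charge left on it. C6 and C9 are now neighbouring stereocentres, each with its own group and one hydrogen. The transition state of the calculation is endo, with the methyl group as the reference group.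

We need our conventions on the board now. Here, what follows is electronic energy at B3LYP-D3(BJ)/def2-SVP in the gas phase, with each barrier counted from the complex of the two partners, wherever nothing else is named. Also, bond orders are Wiberg bond orders in the IAO basis and charges are IAO charges.

So we walk along the path from the reactant end, keeping our eyes on C2, C9, C7 and C6. Where does the transition state lie? The transition state comes at 37% of the stretch of the path in which the bonds change. We read C2-C9 and C7-C6 there: 37% of the way along the stretch of the path in which the bonds change, the electronic energy at B3LYP-D3(BJ)/def2-SVP in the gas phase lies 5.4 kcal/mol above the complex of the two partners; C2-C9 measures 2.43 Å (bond order 0.25), C7-C6 measures 2.55 Å (0.24).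

And how high is the barrier? The calculation gives a 5.4 kcal/mol barrier in electronic energy above the complex of the two partners at B3LYP-D3(BJ)/def2-SVP in the gas phase. Beside it stands a 6.7 kcal/mol barrier in electronic energy above the complex of the two partners at ωB97M-V/def2-TZVP//B3LYP-D3(BJ)/def2-SVP in the gas phase.

How far have the two forming bonds come at that saddle point, counted in bond order? At the transition state the two forming bonds stand, on average, at 24% of their change in bond order; under 40% counts as early and over 60% as late, so it is early; the per cent of the stretch measures something else, the place on the way. Along the path the bonds change in one stage.

Now we go on along the path and read C2-C9 and C7-C6 again. 99% of the way along the stretch of the path in which the bonds change, the electronic energy at B3LYP-D3(BJ)/def2-SVP in the gas phase lies 47.0 kcal/mol below the complex of the two partners; C2-C9 measures 1.62 Å (bond order 0.95), C7-C6 measures 1.79 Å (0.90). At 99% of that stretch the path is not yet at its end: the energy there lies 12.9 kcal/mol above the minimum at the product end of the path. The step has a -59.9 kcal/mol reaction energy in electronic energy between the minima at the two ends of the path at B3LYP-D3(BJ)/def2-SVP in the gas phase. On the same geometries the more reliable ωB97M-V/def2-TZVP puts this step's reaction energy about 7 kcal/mol lower than B3LYP-D3(BJ)/def2-SVP does, which would make it about -67 kcal/mol.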